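Look at `C[C:2](=[CH2:8])[C:5](C(F)(F)F)=[N+:3]=[N-:7]>>C[C:2]1=[C:5](C(F)(F)F)[N:3]=[N:7][CH2:8]1` and ask which bonds have to be made and broken: C8-N7 has to be made, and C8-C2 drops to a single bond. As drawn, from left to right, this step is a 1,5-electrocyclisation of a vinyldiazo compound to a 3H-pyrazole. What is the molecule on the left? It is `[CH2:8]=[C:2](C)[C:5](=[N+:3]=[N-:7])C(F)(F)F`, and you can read it as an open chain of five atoms. C8 is a methylene end with two hydrogens, double-bonded to C2, and C2 is joined by a single bond to C5, the diazo carbon. N3 is the inner nitrogen of the diazo group and carries the formal positive charge; N7 is the terminal nitrogen and carries the formal negative charge. What else sits at the reacting atoms? C2 bears a methyl group and C5 bears a trifluoromethyl group. On the right stands `C[C:2]1=[C:5](C(F)(F)F)[N:3]=[N:7][CH2:8]1`, a neutral five-membered ring of three carbons and two nitrogens. Which bond closes it? C8-N7 is the new bond, and it joins the two ends of the chain. C2-C5 rises to a double bond, between the carbon with the methyl group and the carbon with the trifluoromethyl group. The carbon-nitrogen link at C5, drawn double on the left, is drawn single on the right. The geometries come from B3LYP-D3(BJ)/def2-SVP and stay the same at both levels; electronic energies in the gas phase are used throughout; a reaction energy is the difference between the reactant and the product, each at its lowest located minimum. For this step the calculation gives a reaction energy of -8.1 kcal/mol at B3LYP-D3(BJ)/def2-SVP and of -14.2 kcal/mol at ωB97M-V/def2-TZVP; the shift is -6.1 kcal/mol. Among the 97 steps counted for this class, shifts run from -7.8 kcal/mol to -5.7 kcal/mol in eight cases of ten, with a median of -6.7 kcal/mol; among those counted, this step lies inside that span. Given a further step of the class, the estimate of the reaction energy at ωB97M-V/def2-TZVP is the value at B3LYP-D3(BJ)/def2-SVP less 6.7 kcal/mol, with a margin of 1.1 kcal/mol, as far as that span reaches from the median; the margin tells how well the one level can stand in for the other in this class, not how accurate either is. Applied to this step, the rule turns -8.1 kcal/mol into -14.8 kcal/mol (less 6.7 kcal/mol), where ωB97M-V/def2-TZVP gives -14.2 kcal/mol, a gap of 0.6 kcal/mol, inside the margin.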